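At the reactant end of the path two separate molecules lie side by side with every bond as drawn. One is the nitrile oxide `FC(F)(F)[C:9]#[N+:2][O-:4]`, in which the carbon C9 carries a trifluoromethyl group and a triple bond to the positively charged N2, and N2 in turn holds the negatively charged O4. The other is the chlorinated quinone `O=C1C=CC(=O)[CH:3]=[C:5]1Cl`, a six-membered ring with two carbonyl groups and two ring double bonds. Only one of these double bonds takes part, the one between C3, which bears a hydrogen, and C5, which bears the chlorine. The product is `O=C1C=CC(=O)[C@@H:3]2[O:4][N:2]=[C:9](C(F)(F)F)[C@:5]12Cl`.

Reading the two sides against each other gives the bookkeeping. C9-C5 forms and O4-C3 forms, so a new ring of five atoms, C9, N2, O4, C3 and C5, is joined to the quinone ring along the C5-C3 edge. Within that ring C9-N2 drops to a double bond and C5-C3 drops to a single bond. In the transition state the reacting atoms form the same ring of five atoms.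

The drawn structures leave several things open. Does the path run through one stage or through several? Where on it does the transition state lie, and how high? How far have the two new bonds come at a given point?

On the shape, the calculation finds that the path has a single stage. Two conventions are needed for what comes next. For the bonds, by bond order is meant the Wiberg bond order in the IAO basis, by charge the IAO charge. For the energies, barriers are counted from the complex of the two partners; unless something else is named they are given in electronic energy, in the gas phase, at B3LYP-D3(BJ)/def2-SVP.

The place to begin looking is close to the start of the stretch, at the two gaps that have to close, one between carbon atoms and one between oxygen and carbon. There, 3% into the stretch of the path in which the bonds change, the electronic energy at B3LYP-D3(BJ)/def2-SVP in the gas phase stands at 9.0 kcal/mol above the complex of the two partners; C9-C5 is 2.52 Å long (bond order 0.06), O4-C3 is 2.55 Å long (0.05).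

Next comes the question of where the top of the profile lies. In the computed path the transition state comes at 36% of the stretch of the path in which the bonds change, and judged by how far the bond changes have come, the transition state is early.

Beyond the saddle point the same two contacts remain the things to watch, now together with the energy on the product side of the top. At the middle of the stretch, 50% into the stretch of the path in which the bonds change, the electronic energy at B3LYP-D3(BJ)/def2-SVP in the gas phase stands at 13.6 kcal/mol above the complex of the two partners; C9-C5 is 1.98 Å long (bond order 0.54), O4-C3 is 2.13 Å long (0.40).

How far along does each new bond reach the midpoint of its own change? For the carbon-carbon contact, C9-C5 is half changed at 46% of the stretch of the path in which the bonds change; for the contact with oxygen, O4-C3 is half changed at 56% of that stretch.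

What remains is the height of the top itself. The path's own level yields a 16.6 kcal/mol barrier in electronic energy above the complex of the two partners at B3LYP-D3(BJ)/def2-SVP in the gas phase. A single-point energy on the same geometries returns a 19.3 kcal/mol barrier in electronic energy above the complex of the two partners at ωB97M-V/def2-TZVP//B3LYP-D3(BJ)/def2-SVP in the gas phase.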